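Begin with the ring of five atoms in which the bonds change, and read it off the drawing: `CC[C:7]#[N+:4][N-:1]C.C1CC1[N:9]=[CH2:5]>>CC[C:7]1=[N:4][N:1](C)[CH2:5][N:9]1C1CC1`. Which atoms make up that ring? C7, N4 and N1 belong to `CC[C:7]#[N+:4][N-:1]C`, where C7 carries the ethyl group, N1 the methyl group, N4 a positive formal charge and N1 a negative one. C5 and N9 belong to `[CH2:5]=[N:9]C1CC1`, where C5 is the methylene end and N9 carries the cyclopropyl group. What has to happen? Two new bonds close the ring, C7-N9 and N1-C5. N9-C5 drops to a single bond, and C7-N4, triple on the left, is double on the right. Both formal charges are gone on the right.

As drawn, from left to right, this step is a 1,3-dipolar cycloaddition of a nitrile imine to an imine.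

Now you have questions to settle. How high is the barrier of this step? From what starting point do you count it? What happens to the number when you keep the structures and change the level of theory, or put a continuum around them? And where does the step lead?

Here is your convention for the energies: energies are given in electronic energy at ωB97M-V/def2-TZVP//B3LYP-D3(BJ)/def2-SVP in the gas phase, unless something else is named, and a barrier is counted from the separated molecules. How high is the climb, then? The calculation finds a 5.8 kcal/mol barrier in electronic energy above the separated molecules at ωB97M-V/def2-TZVP//B3LYP-D3(BJ)/def2-SVP in the gas phase.

Now take the complex of the two partners as your starting point. The same saddle point carries an 8.6 kcal/mol barrier in electronic energy above the complex of the two partners at ωB97M-V/def2-TZVP//B3LYP-D3(BJ)/def2-SVP in the gas phase. How far apart do the two zeros lie? Counted from the complex of the two partners the barrier in electronic energy at B3LYP-D3(BJ)/def2-SVP in the gas phase is 5.2 kcal/mol higher than counted from the separated molecules. The depth of the complex is no sharp number here: in a double-zeta basis close partners borrow each other's basis functions, and that lowers both the complex and the transition state by a few kcal/mol against the separated molecules.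

Next, hold every geometry fixed and change the level of theory. What does each level give you? With the saddle point and the minima on both sides kept as optimised at B3LYP-D3(BJ)/def2-SVP, the barrier in electronic energy above the separated molecules in the gas phase comes to 2.5 kcal/mol at B3LYP-D3(BJ)/def2-SVP, 2.4 kcal/mol at B3LYP-D3(BJ)/6-31G(d), 5.7 kcal/mol at M06-2X/6-311+G(d,p) and 5.8 kcal/mol at ωB97M-V/def2-TZVP. Take the shifts one at a time. Going from B3LYP-D3(BJ)/def2-SVP to B3LYP-D3(BJ)/6-31G(d)//B3LYP-D3(BJ)/def2-SVP, in electronic energy in the gas phase, moves the barrier, counted from the separated molecules, by 0.1 kcal/mol, which counts as about the same. Going from B3LYP-D3(BJ)/def2-SVP to M06-2X/6-311+G(d,p)//B3LYP-D3(BJ)/def2-SVP, in electronic energy in the gas phase, raises the barrier, counted from the separated molecules, by 3.2 kcal/mol.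

Last comes the medium. What does a continuum do to this saddle point? Going from the gas phase to a conductor-like polarizable continuum model of acetonitrile at B3LYP-D3(BJ)/def2-SVP, in electronic energy, raises the barrier, counted from the separated molecules, by 3.0 kcal/mol, and going from the gas phase to the SMD (solvation model based on density) continuum model of acetonitrile at B3LYP-D3(BJ)/def2-SVP, in electronic energy, raises the barrier, counted from the separated molecules, by 2.7 kcal/mol. And the second solvent? Going from the gas phase to a conductor-like polarizable continuum model of toluene at B3LYP-D3(BJ)/def2-SVP, in electronic energy, raises the barrier, counted from the separated molecules, by 1.7 kcal/mol, and going from the gas phase to the SMD (solvation model based on density) continuum model of toluene at B3LYP-D3(BJ)/def2-SVP, in electronic energy, raises the barrier, counted from the separated molecules, by 1.5 kcal/mol.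

Where does the step lead? It ends in the five-membered ring of `CCC1=NN(C)CN1C1CC1`. The step has a reaction energy of -54.4 kcal/mol in electronic energy between the minima at the two ends of the path at B3LYP-D3(BJ)/def2-SVP in the gas phase. It also has a reaction energy of -61.2 kcal/mol in electronic energy between the minima at the two ends of the path at ωB97M-V/def2-TZVP//B3LYP-D3(BJ)/def2-SVP in the gas phase.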